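The reaction as drawn is `CC(C)(C)[C:7](/[CH:6]=[C:8](/C)[O:4][C:1](C)=O)=[O:2]>>CC(C)(C)/[C:7](=[CH:6]/[C:8](C)=[O:4])[O:2][C:1](C)=O`. In the reactant `CC(C)(C)[C:7](/[CH:6]=[C:8](/C)[O:4][C:1](C)=O)=[O:2]`, C7 carries a tert-butyl group and the doubly bonded oxygen O2, and it is joined to C6, a carbon with one hydrogen. C6 is doubly bonded to C8, which carries a methyl group and the oxygen O4. O4 links C8 to C1, the carbonyl carbon of an acetyl group; C1 also bears that group's methyl group and its carbonyl oxygen. The five atoms O2, C7, C6, C8 and O4 thus form an open chain, with a carbonyl oxygen at one end and the acylated oxygen at the other. As drawn, from left to right, this step is a 1,5-shift of an acyl group between the two oxygens of an enol ester of a 1,3-dicarbonyl compound.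

The product is `CC(C)(C)/[C:7](=[CH:6]/[C:8](C)=[O:4])[O:2][C:1](C)=O`, an isomer of the reactant. The O4-C1 bond breaks and the O2-C1 bond forms, and the acetyl group, intact as drawn, now stands on O2. Along the chain, the O2-C7 bond drops to a single bond and the C7-C6 bond rises to a double bond. At the other end, the C6-C8 bond drops to a single bond and the C8-O4 bond rises to a double bond. The chain keeps its five atoms in the same sequence, and C6 keeps its hydrogen. The tert-butyl group stays on C7 and the methyl group stays on C8, so the two ends of the chain have exchanged roles: the ester oxygen now lies on the carbon with the tert-butyl group, and the ketone carbonyl lies on the carbon with the methyl group. Counted from the reactant at its lowest located minimum: electronic energies, gas phase, geometries from B3LYP-D3(BJ)/def2-SVP throughout. This step's barrier is 12.1 kcal/mol at B3LYP-D3(BJ)/def2-SVP and 13.8 kcal/mol at ωB97M-V/def2-TZVP: it moves by +1.7 kcal/mol. The 160 steps of its class computed alike show +1.8 kcal/mol in the median for that change, eight of ten between +1.0 kcal/mol and +2.9 kcal/mol: this step lies inside that span. For a next step of this class computed alike: add the class's median to the barrier at B3LYP-D3(BJ)/def2-SVP and allow for 1.1 kcal/mol: so near the sum came to the barrier at ωB97M-V/def2-TZVP in eight of ten or more of these steps. For this step the sum is 13.9 kcal/mol and the barrier at ωB97M-V/def2-TZVP 13.8 kcal/mol: 0.1 kcal/mol apart, within the allowance.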